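In `[CH:5]#[N+:6][CH2-:8].CO[C:7]#[C:3]C>>CO[C:7]1=[C:3](C)[CH2:8][N:6]=[CH:5]1` the bonds to make are C5-C7 and C8-C3; no bond breaks. The step drawn here, read from left to right, is a 1,3-dipolar cycloaddition of a nitrile ylide to an alkyne.

Start with the ylide, `[CH:5]#[N+:6][CH2-:8]`. It is a chain of three heavy atoms: C5, N6 and C8. C5 is a terminal carbon with one hydrogen, joined to N6 by a triple bond. N6 carries the formal positive charge and has no hydrogen on it. C8 is a methylene end with the formal negative charge, joined to N6 by a single bond. This molecule has no substituents: hydrogens are all that sit on its two carbon ends.

The alkyne, `CO[C:7]#[C:3]C`, has its triple bond between C7 and C3. C7 bears a methoxy group through the oxygen, and C3 bears a methyl group. Each alkyne carbon carries exactly one group, and the two groups are different.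

Now match the ends. C5-C7 joins the hydrogen-bearing end of the ylide to the methoxy-bearing alkyne carbon. C8-C3 joins the methylene end of the ylide to the methyl-bearing alkyne carbon. The drawing gives this one pairing of ends.

The product is `CO[C:7]1=[C:3](C)[CH2:8][N:6]=[CH:5]1`. The formal charges of the ylide are gone from this drawing. Walk round it: C7, C3, C8, N6, C5 and back to C7, so a five-membered ring closes, with three atoms from the ylide and two from the alkyne. C7-C3, a triple bond in the alkyne, is a double bond in the ring, with the methoxy group still on C7 and the methyl group still on C3. C8 keeps its two hydrogens and is now a ring methylene, bonded to N6 and C3. C5 keeps its one hydrogen and has a double bond to N6 and a single bond to C7. The ring has two double bonds, one at C7 and C3 and one at N6 and C5, and C8 is its one saturated position.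

Energies are electronic, at B3LYP-D3(BJ)/def2-SVP in the gas phase, counted from the complex of the two partners; how far a bond has come means the share made of its change in Wiberg bond order between the path's two ends. 14.0 kcal/mol up to the saddle point, -91.9 kcal/mol from end to end of the path. The saddle point has C5-C7 at 2.32 Å (bond order 0.22) and C8-C3 at 2.67 Å (bond order 0.16). 18%: so far, on the mean, the two forming bonds have come at the saddle point; over 46 steps of the class, computed alike, the median is 16%, and the middle eight tenths run from 14% to 20%: this step lies inside that span. Halved at the median of their reaction energies, -91.5 kcal/mol, these steps show a median of 16% at the saddle points of the more downhill half and of 17% in the other half: in this class the two halves do not part clearly; this step is of the more downhill half. Three classes, computed alike and ordered by their median reaction energies, each with that median and, behind it, the median of how far the bonds have come at its saddle points: this step's own class, 46 steps: -91.5 kcal/mol, 16%; 43 steps of the kind a 4 pi electrocyclic ring closure of a pentadienyl cation: -19.5 kcal/mol, 29%; 34 steps of the kind a Nazarov cyclisation: -2.8 kcal/mol, 45%.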